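`[CH:4]#[N+:7][CH2-:2].COC[C:5]#[C:8]C`

Methyl sits on C8 and methoxymethyl on C5, the two ends of the triple bond in `COC[C:5]#[C:8]C`; in `[CH:4]#[N+:7][CH2-:2]`, C4 carries one hydrogen, C2 carries two hydrogens and the formal minus charge, and N7 between them has the formal plus charge. The whole step as drawn: `[CH:4]#[N+:7][CH2-:2].COC[C:5]#[C:8]C>>COC[C:5]1=[C:8](C)[CH:4]=[N:7][CH2:2]1`. The step drawn here, read from left to right, is a 1,3-dipolar cycloaddition of a nitrile ylide to an alkyne. Two bonds form, C4-C8 and C2-C5, joining the two ends of the ylide to the two ends of the alkyne, and C8-C5 drops to a double bond. New in `COC[C:5]1=[C:8](C)[CH:4]=[N:7][CH2:2]1` is a five-membered ring of C2, C5, C8, C4 and N7, with C4 and N7 joined by a double bond and no formal charges left. C5 now bears C2 and C8 now bears C4. Gas phase, electronic energies, barriers from the complex of the two partners; the geometries come from B3LYP-D3(BJ)/def2-SVP. This step's barrier is 14.4 kcal/mol at B3LYP/def2-SVP and 12.4 kcal/mol at B3LYP-D3(BJ)/def2-SVP: it moves by -2.0 kcal/mol. In its class 61 steps are computed alike, median move -1.7 kcal/mol; between -2.8 kcal/mol and +0.2 kcal/mol fall eight of ten moves: this step lies inside that span. Here the allowance outweighs the class's median move, -1.7 kcal/mol; for a next step computed alike, put the B3LYP-D3(BJ)/def2-SVP barrier at the B3LYP/def2-SVP barrier plus the class's median, allowance 1.9 kcal/mol: among the steps counted the allowance covered eight of ten or more. Left as they are, this step's two barriers are 2.0 kcal/mol apart; the class's median added gives a sum of 12.7 kcal/mol, 0.3 kcal/mol away: within the allowance. This step belongs to the 61 steps counted.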